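Two open-chain molecules meet in `C[CH:8]=[C:6](O)O.C=[CH:2][O:7]N>>C=[CH:2][CH:8](C)[C:6](O)(O)[O:7]N`. One is a vinyl ether whose oxygen carries an amino group; the other is an alkene with a methyl group at one end and two hydroxyl groups at the other. As drawn, C8-C2 forms, C6-O7 forms and C2-O7 breaks.

For the naming of the two molecules, partner A is `C=[CH:2][O:7]N`, which bears C2 and O7, and partner B is `C[CH:8]=[C:6](O)O`, which bears C6 and C8.

In the calculation, the reactant end of the path is one complex in which the two partners lie side by side.

Reactant end of the path, transition state, product end: in that order, the Wiberg orders (IAO basis, at B3LYP-D3(BJ)/def2-SVP) of the bonds that change: C8-C2 0.00, 0.78, 1.02; C6-O7 0.00, 0.23, 0.86; C2-O7 1.02, 0.61, 0.00; C6-C8 1.72, 1.09, 0.92.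

C8 is the alkene carbon with the methyl group, and C2 is the vinyl carbon bonded to the ether oxygen. C6 is the carbon with the two hydroxyl groups. At the saddle point the reacting atoms C2, O7, C6 and C8 make a ring of four, and of the bonds that form or break, C8-C2, which forms, has come furthest at the transition state, 77% of its change in bond order, and C6-O7, which forms, least, 27%.

The bond C2-O7 lies within partner A, the bond C6-C8 within partner B. According to the calculation, to reach its shape at the transition state partner A needs 59.1 kcal/mol of electronic energy and partner B 20.1 kcal/mol at B3LYP-D3(BJ)/def2-SVP in the gas phase: the larger part of the distortion is partner A's. Beside this distortion stands an electronic interaction energy of -31.8 kcal/mol between the two distorted partners at the transition state at B3LYP-D3(BJ)/def2-SVP in the gas phase.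

Again reactant end, transition state, product end of the path: the labelled atoms' IAO charges, at B3LYP-D3(BJ)/def2-SVP, in e: C2 0.07, 0.06, -0.12; O7 -0.25, -0.39, -0.36; C6 0.39, 0.50, 0.58; C8 -0.30, -0.16, -0.12.

O7 is the oxygen between the vinyl group and the amino group, and on the way to the transition state O7 has become more negative by 0.14 e: the largest such shift among the labelled atoms.

On the methyl-bearing carbon next to C6, the largest shift toward positive charge among the labelled atoms on the way to the transition state is C8's: 0.14 e.

Added up over the changing bonds that end at one atom, the Wiberg orders at the reactant end of the path, at the transition state and at the product end come to: O7 (C6-O7 and C2-O7): 1.02, 0.84, 0.86, at the transition state neither lowest nor highest by as much as 0.10; C8 (C8-C2 and C6-C8): 1.72, 1.87, 1.94, at the transition state neither lowest nor highest by as much as 0.10.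

For the passage of the oxygen with its amino group to the dihydroxy carbon, the computed climb is a barrier of 54.5 kcal/mol in electronic energy above the separated molecules at ωB97M-V/def2-TZVP//B3LYP-D3(BJ)/def2-SVP in the gas phase.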